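A: The drawing is `C[C@@H:1](Oc1ccccc1)[C:6](=O)[N:3]=[N+:5]=[N-:4]>>C[C@@H:1](Oc1ccccc1)[N:3]=[C:6]=O.[N:5]#[N:4]`. The forecaster thought at once of one concerted motion. C1 would slide from C6 over to N3 while N3-N5 stretched, and dinitrogen would leave just as the migrating carbon arrived.

B: Before we go on with that, what can anyone read off the drawing?

A: The step drawn here, read from left to right, is a Curtius rearrangement. C1 bears a methyl group and a phenoxy group, and it is bonded to C6, the carbonyl carbon. C6 carries N3, N3 is joined to N5, and N5 is joined to N4. C1-N3 forms, C1-C6 breaks and N3-N5 breaks, so N5 and N4 leave as dinitrogen.

B: What did the forecaster make of the groups on C1?

A: The forecaster reasoned that the oxygen lone pair would make C1 a comparatively electron-rich migrating centre. It argued that such a carbon should ease the move by donating into the nitrogen that is losing dinitrogen. The barrier should then lie somewhat below that of a plain alkyl analogue.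

B: And the shape of the saddle point?

A: N3-N5 should be clearly stretched and still short of broken, since the departing dinitrogen should be stabilised. C1-N3 should still be long because C1 would be bridging C6 and N3. The forecaster judged that loss of dinitrogen would run slightly ahead of the migration; it concluded that the transition state would sit near the middle of the path and be central.

B: Then to the calculation. What happens to the nitrogen-nitrogen bond that breaks?

A: The path opens with an N3-N5 distance of 1.24 Å at the reactant end of the path, and next comes an N3-N5 distance of 1.75 Å at the transition state. The forecast of 1.75 Å for N3-N5 was exactly right, which counts as a hit.

B: And the carbon that moves?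

A: In the calculation its bond to C6 runs from a C1-C6 distance of 1.53 Å at the reactant end of the path to a C1-C6 distance of 1.64 Å at the transition state. For its new partner, the path closes with a C1-N3 distance of 1.45 Å at the product end of the path, against a C1-N3 distance of 2.25 Å at the transition state. The forecast of 2.05 Å for C1-N3 was 0.20 Å too short.

B: What does the step cost?

A: Unless something else is named, an energy here is an electronic energy at ωB97M-V/def2-TZVP on geometries from B3LYP-D3(BJ)/def2-SVP in the gas phase, and a barrier is counted from the reactant at its lowest located minimum. Overall the step carries a reaction energy of -58.0 kcal/mol in electronic energy between the separate, relaxed molecules of the two sides at ωB97M-V/def2-TZVP//B3LYP-D3(BJ)/def2-SVP in the gas phase. The way up costs a 29.0 kcal/mol barrier in electronic energy above the reactant at its lowest located minimum at ωB97M-V/def2-TZVP//B3LYP-D3(BJ)/def2-SVP in the gas phase. The blind forecast of 26.0 kcal/mol for the barrier in electronic energy above the reactant at its lowest located minimum at ωB97M-V/def2-TZVP//B3LYP-D3(BJ)/def2-SVP in the gas phase was 3.0 kcal/mol too low.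

B: Does the path stop anywhere on the way?

A: The path runs in one stage.

B: What are the bonds like at the saddle point?

A: Bond orders are Wiberg bond orders in the IAO basis and charges are IAO charges, at B3LYP-D3(BJ)/def2-SVP. The computed structure shows an N3-N5 bond order of 0.53 at the transition state and a C1-C6 bond order of 0.72, beside a C1-N3 bond order of 0.12. The neighbouring bonds stand at a C6-N3 bond order of 1.47 and an N5-N4 bond order of 2.84.

B: And the charges on the nitrogens?

A: The calculation sets N5 with a charge of 0.36 e at the reactant end of the path beside N5 with a charge of 0.15 e at the transition state. For the neighbouring nitrogen it sets N3 with a charge of -0.33 e at the reactant end of the path beside N3 with a charge of -0.28 e at the transition state.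

B: How do the three drawn bonds compare in their progress?

A: N3-N5 has made 63% of its change in bond order, while C1-N3 has made 11% of its change in bond order. C1-C6 has made 23% of its change in bond order. Along the path N3-N5 changes before C1-N3, and along the path N3-N5 changes before C1-C6. The three forming and breaking bonds have made 33% of their change in bond order on average at the transition state. The blind forecast that the transition state would be central does not hold: the saddle point is early.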